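Which groups sit on the atoms that react in `C[c:1]1[n:3][n:4](-c2cccc([N+](=O)[O-])c2)[c:9](=O)[o:7]1>>C[C:1]#[N+:3][N-:4]c1cccc([N+](=O)[O-])c1.O=[C:9]=[O:7]`? C1 bears a methyl group. N4 bears a phenyl ring, and that ring carries a nitro group meta to N4. C9 bears an oxygen outside the ring, as a carbonyl group. N3 and O7 bear nothing beyond their two ring neighbours. As drawn, from left to right, this step is a loss of carbon dioxide from a 1,3,4-oxadiazol-2(3H)-one to a nitrile imine.

What does the reactant's ring look like? The ring of `C[c:1]1[n:3][n:4](-c2cccc([N+](=O)[O-])c2)[c:9](=O)[o:7]1` has five members, read round as C1, N3, N4, C9, O7 and back to C1. It holds two carbons, two nitrogens and one oxygen, and it carries no formal charge.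

Which bonds are lost? Two bonds break: C1-O7 and N4-C9. C1-O7 joins the carbon with the methyl group to the ring oxygen. N4-C9 joins the nitrogen with the phenyl ring to the carbonyl carbon. Both are ring bonds, so the ring opens and the molecule comes apart into two fragments. The step joins no two atoms that were apart, and no hydrogen moves.

What is new in each fragment? In `C[C:1]#[N+:3][N-:4]c1cccc([N+](=O)[O-])c1` the chain has C1-N3 drawn as a triple bond. C1 bears the methyl group, N3 has a formal positive charge, and N4 has a formal negative charge beside its phenyl ring. In `O=[C:9]=[O:7]` C9-O7 rises to a double bond, and C9 now bears its two oxygens and nothing else.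

Geometries from B3LYP-D3(BJ)/def2-SVP; on them electronic energies in the gas phase, barriers from the reactant at its lowest located minimum. 52.8 kcal/mol at B3LYP/def2-SVP, 53.0 kcal/mol at B3LYP-D3(BJ)/def2-SVP: this step's barrier moves by +0.2 kcal/mol between the two. That move has a median of +0.1 kcal/mol in its class (83 steps computed alike) and runs from -0.2 kcal/mol to +0.2 kcal/mol in eight of ten: this step lies at the upper edge of that span. A small median move, +0.1 kcal/mol: what counts on a next step of this class computed alike is the allowance, 0.3 kcal/mol around the barrier at B3LYP/def2-SVP with the median added: it held in eight of ten or more of these steps. For this step too the sum came within the allowance: 52.9 kcal/mol, 0.1 kcal/mol from its barrier at B3LYP-D3(BJ)/def2-SVP; without the median added the miss is 0.2 kcal/mol; this step is itself among the 83 steps counted.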